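Groups at the reacting atoms, read off the drawing: `O=C(C(F)(F)F)[C:1]1=[CH:7][CH2:8][C:6](=[O:5])[CH2:3]1>>[O+:5]#[C-:6].O=C(C(F)(F)F)[C:1]([CH:7]=[CH2:8])=[CH2:3]`. As drawn, from left to right, this step is a cheletropic loss of carbon monoxide from a cyclic ketone to a diene. The reactant `[O:5]=[C:6]1[CH2:8][CH:7]=[C:1](C(=O)C(F)(F)F)[CH2:3]1` is a five-membered ring of C1, C7, C8, C6 and C3. C6 is the ketone carbon, double-bonded to O5, and its two ring neighbours are the methylene carbons C8 and C3. C8 is bonded to C7, which carries one hydrogen and is double-bonded to C1. C3 is bonded directly to C1. The substituent on C1 is a second carbonyl group, whose carbon bears a trifluoromethyl group. In the step, C8-C6 breaks and C3-C6 breaks. C6 and O5 leave as carbon monoxide, `[C-:6]#[O+:5]`, where C6-O5 is drawn as a triple bond, with a formal negative charge on carbon and a formal positive charge on oxygen. Among the four carbons left behind, C8-C7 rises to a double bond, C1-C3 rises to a double bond, and C7-C1 drops to a single bond. The diene `[CH2:8]=[CH:7][C:1](=[CH2:3])C(=O)C(F)(F)F` has C8 and C3 as its methylene ends and C7 and C1 as its inner carbons. Every barrier is taken from the reactant at its lowest located minimum; barriers are told in electronic energy, at B3LYP-D3(BJ)/def2-SVP; the structures are the gas-phase ones throughout, and a solvent model is laid on them in single-point calculations. This step's barrier is 51.6 kcal/mol in the gas phase and 52.8 kcal/mol in a conductor-like polarizable continuum model of toluene; the shift with the change of medium is +1.2 kcal/mol. Looking at all 453 counted steps of this class, the barrier shifts by a median of +1.1 kcal/mol, in eight of ten steps by +0.6 kcal/mol to +1.4 kcal/mol; this step is one of the counted; it lies within that span. Where a further step of this class comes in, the barrier in the gas phase plus 1.1 kcal/mol serves as the estimate of the one in the conductor-like model of toluene, the margin being 0.5 kcal/mol, the farthest that the span runs from its median; the margin is as wide as the shift scatters in the class and says nothing of a model's accuracy. For the step at hand, 51.6 kcal/mol plus 1.1 kcal/mol gives 52.7 kcal/mol; computed in the conductor-like model of toluene, the barrier is 52.8 kcal/mol, and that leaves 0.1 kcal/mol, inside the margin; with nothing added the gap would be 1.2 kcal/mol.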